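`C[c:1]1[n:2][n:5](Cc2ccccc2)[c:3](=O)[o:4]1`

The bonds that have to change are C1-O4 and N5-C3, both of which break in the reaction `C[c:1]1[n:2][n:5](Cc2ccccc2)[c:3](=O)[o:4]1>>C[C:1]#[N+:2][N-:5]Cc1ccccc1.O=[C:3]=[O:4]`, and the drawing marks none that forms. The reactant `C[c:1]1[n:2][n:5](Cc2ccccc2)[c:3](=O)[o:4]1` contains a five-membered ring. Its atoms run C1, N2, N5, C3, O4 and back to C1. C1 bears a methyl group, N5 bears a benzyl group, and C3 bears a carbonyl oxygen outside the ring. Cutting C1-O4 and N5-C3 divides the ring into two fragments. One holds C3, O4 and the carbonyl oxygen, and it leaves as carbon dioxide, `O=[C:3]=[O:4]`, in which C3 is drawn with two double bonds. The other holds C1, N2 and N5, now an open chain, `C[C:1]#[N+:2][N-:5]Cc1ccccc1`, with the methyl group still on C1 and the benzyl group still on N5. In that chain C1 and N2 are drawn with a triple bond, N2 has a positive formal charge and N5 a negative one, and N2 and N5 stay bonded to each other. As drawn, from left to right, this step is a loss of carbon dioxide from a 1,3,4-oxadiazol-2(3H)-one to a nitrile imine.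

Three things stay open: in what order the two bonds give way, where on the path the transition state stands, and how high it stands. The bond orders are of Wiberg's kind, in the IAO basis. Unless something else is named, an energy here is an electronic energy at B3LYP-D3(BJ)/def2-SVP in the gas phase, and a barrier is counted from the minimum at the reactant end of the path. The atoms to watch on the path are C1 and O4, with N5 and C3 beside them. At 24% of the stretch of the path in which the bonds change the electronic energy at B3LYP-D3(BJ)/def2-SVP in the gas phase is 41.1 kcal/mol above the minimum at the reactant end of the path, with C1-O4 at 1.96 Å (bond order 0.56), N5-C3 at 1.47 Å (0.93).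

Do C1-O4 and N5-C3 change together or one after the other? Along the path C1-O4 changes before N5-C3. C1-O4 is half changed at 25% of the stretch of the path in which the bonds change, and N5-C3 is half changed at 55% of that stretch. The path has a single stage. Where does the transition state lie on that stretch? The transition state comes at 51% of the stretch of the path in which the bonds change. And where does it lie by the measure of bond order? The two breaking bonds have made 68% of their change in bond order at the transition state, on average: by that measure (under 40% early, over 60% late) it is late; where it lies on the way, in per cent of the stretch, is another measure. Which of the two ring bonds has come further at that point? C1-O4 is further along than N5-C3 at the transition state. How high is the path at its summit? The step has a barrier in electronic energy above the minimum at the reactant end of the path at B3LYP-D3(BJ)/def2-SVP in the gas phase that comes to 53.2 kcal/mol. Beside it stands a barrier in electronic energy above the minimum at the reactant end of the path at ωB97M-V/def2-TZVP//B3LYP-D3(BJ)/def2-SVP in the gas phase that comes to 58.3 kcal/mol.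

Then the bond to look at is N5-C3, the link between the nitrogen with the benzyl group and the carbonyl carbon. At 76% of the stretch of the path in which the bonds change the electronic energy at B3LYP-D3(BJ)/def2-SVP in the gas phase is 50.9 kcal/mol above the minimum at the reactant end of the path, with C1-O4 at 2.82 Å (bond order 0.02), N5-C3 at 1.96 Å (0.32). At 76% of that stretch the path is not yet at its end: the energy there lies 9.1 kcal/mol above the minimum at the product end of the path. The step comes with a reaction energy of 41.8 kcal/mol in electronic energy between the minima at the two ends of the path at B3LYP-D3(BJ)/def2-SVP in the gas phase.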